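In `C[C@]1(C2OCCO2)CC/[C:4](=[O+:6]/[O-:9])[CH2:1]C1>>C[C@]1(C2OCCO2)CC[C:4]([O:6][OH:9])=[CH:1]C1` the bond to make is H1-O9 and the bond to break is H1-C1. As drawn, from left to right, this step is a 1,4-shift of a hydrogen from the syn alkyl group of a carbonyl oxide to its end oxygen. The reactant is a six-membered carbon ring with the carbonyl oxide outside the ring at C4. C4 is double-bonded to O6, which bears the formal plus charge, and O9, bound to O6 alone, bears the formal minus charge. C1 is a ring methylene next to C4, carrying H1 and a second hydrogen. The ring carbon opposite C4 carries a methyl group and a dioxolane ring, attached through the carbon between that ring's two oxygens. The product is a neutral cyclohexene with a hydroperoxide group on C4, and both formal charges are gone. C1-C4 rises to a double bond, and C4-O6 drops to a single bond. O9 ends as the hydroxyl oxygen of the hydroperoxide group, with O6 between it and C4. C1 ends with a single hydrogen. Each barrier stands above the reactant at its lowest located minimum; the geometries are those optimised in the gas phase, and a solvent model enters by single-point energies on them; the barriers told here are electronic energies, all at B3LYP-D3(BJ)/def2-SVP. This step's barrier stands at 15.0 kcal/mol in the gas phase and at 16.5 kcal/mol in a conductor-like polarizable continuum model of toluene, and the shift is +1.5 kcal/mol. Taking the 62 counted steps of the class together, eight of ten shifts lie from +0.5 kcal/mol to +1.6 kcal/mol, around a median of +1.0 kcal/mol; this step belongs to those counted and lies within that span. If a further step of this class is in question, the barrier in the gas phase plus 1.0 kcal/mol serves as the estimate of the one in the conductor-like model of toluene; the margin on that is 0.6 kcal/mol (so far does the span reach from its median); the margin tells how well the one medium's barrier can stand in for the other's, nothing on the continuum model's accuracy; the margin of this class is larger than half of its median shift (0.6 kcal/mol against 1.0 kcal/mol): in eight of ten counted steps the barrier shifts the same way, by +0.5 kcal/mol at one end and +1.6 kcal/mol at the other. Taking this step as the case, 15.0 kcal/mol plus 1.0 kcal/mol is 16.0 kcal/mol, and the calculation in the conductor-like model of toluene has 16.5 kcal/mol; the two lie 0.5 kcal/mol apart, inside the margin; had nothing been added, 1.5 kcal/mol would lie between the two.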